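`N#CC/[CH:9]=[S+:1]/[O-:5].CC(=O)[C:2]#[CH:8]`

The ring in which the bonds change at the saddle point of this step holds five atoms, C9, S1, O5, C8 and C2, all labelled in the reaction `N#CC/[CH:9]=[S+:1]/[O-:5].CC(=O)[C:2]#[CH:8]>>CC(=O)[C:2]1=[CH:8][O:5][S:1][C@@H:9]1CC#N`.

Which atoms does each reactant bring to that ring? Three come from the sulfur compound `N#CC/[CH:9]=[S+:1]/[O-:5]`, where C9 carries one hydrogen and the cyanomethyl group and is double-bonded to S1, and S1 carries O5. S1 bears a formal plus charge and O5 a formal minus charge. The other two come from the alkyne `[CH:8]#[C:2]C(C)=O`, where C2 carries the acetyl group and C8 carries the terminal hydrogen.

Which new bonds join the two reactants? Two bonds form. C9-C2 joins the carbon of the sulfur compound to the alkyne carbon with the acetyl group, and O5-C8 joins the oxygen to the terminal alkyne carbon.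

What becomes of the old bonds? C9-S1 drops to a single bond. C2-C8 is drawn triple in the alkyne and double in the product. S1-O5 is drawn single on both sides.

What stands at the end of the step? The product `CC(=O)[C:2]1=[CH:8][O:5][S:1][C@@H:9]1CC#N` has a drawn ring of five members, running C2, C8, O5, S1, C9 and back to C2. The formal charges on S1 and O5 are gone, and S1 has single bonds to O5 and C9. C9 is now a stereocentre that carries the cyanomethyl group, and the acetyl group stays on C2, at one end of the ring's double bond.

How high is the barrier to this ring closure?

No structure was relaxed in a solvent: each number there rests on single points at the gas-phase geometries and is set against the gas phase; energies are electronic, at B3LYP-D3(BJ)/def2-SVP, the barrier counted from the complex of the two partners; 0.5 kcal/mol or less counts as about the same.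

The calculation gives this ring closure a barrier of 13.8 kcal/mol in the gas phase.

In acetonitrile the conductor-like model raises the barrier by 0.3 kcal/mol and SMD lowers it by 0.2 kcal/mol: both count as about the same as in the gas phase.

In toluene the conductor-like model raises the barrier by 0.2 kcal/mol and SMD lowers it by 0.1 kcal/mol: both count as about the same as in the gas phase.

Acetonitrile and toluene leave the barrier about where the other does, 0.1 kcal/mol apart, both in the conductor-like model.

Charges are IAO charges.

The labelled atoms are C9, S1 and O5 of the sulfur compound and C2 and C8 of the alkyne, and at them C9-C2 and O5-C8 form, C9-S1 drops to a single bond and C2-C8 goes from triple to double, while S1-O5 is drawn single on both sides.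

At the transition state the labelled atoms bear 0.47 e less charge, signs aside, than at the reactant end of the path.

Of every 100 steps computed alike whose labelled atoms bear over 0.10 e less charge, signs aside, at the transition state, acetonitrile in the conductor-like model lowers the barrier in 31, leaves it about the same in 36 and raises it in 33: this step is one of the 36 with about the same barrier; in SMD acetonitrile leaves this step's barrier about the same. A basis as small as def2-SVP describes oxidised sulfur poorly. This step's gas-phase barrier is better taken from ωB97M-V/def2-TZVP, which on the same geometries gives 22.3 kcal/mol.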